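In `COC(=O)C[C:9]#[N+:3][S-:2].C/[CH:4]=[CH:7]/CC#N>>COC(=O)C[C:9]1=[N:3][S:2][C@@H:7](CC#N)[C@@H:4]1C` the bonds to be made are C9-C4 and S2-C7, and what has to go is the third link of C9-N3 and the second link of C4-C7. The step drawn here, read from left to right, is a 1,3-dipolar cycloaddition of a nitrile sulfide to an alkene. The nitrile sulfide `COC(=O)C[C:9]#[N+:3][S-:2]` carries its reacting atoms in a chain: C9 is triple-bonded to N3, N3 bears a formal positive charge, and the terminal S2 bears a formal negative charge. C9 also carries a methylene group, which leads to the carbonyl carbon of a methyl ester. The alkene `C/[CH:4]=[CH:7]/CC#N` has its double bond between C4 and C7, drawn with trans geometry. C4 bears a methyl group and one hydrogen; C7 bears one hydrogen and a methylene group that ends in a cyano group. The product `COC(=O)C[C:9]1=[N:3][S:2][C@@H:7](CC#N)[C@@H:4]1C` is one molecule with a five-membered ring made up of C9, N3, S2, C7 and C4. In that ring C9-N3 is a double bond, C4-C7 drops to a single bond, and S2 and N3 carry no formal charge. C9-C4 joins the ring carbon bearing the ester side chain to the carbon bearing the methyl group, and S2-C7 closes the ring at the carbon bearing the cyano side chain. C4 and C7 are stereocentres in the product, each drawn with a defined configuration. Reaction energies are differences between the separate, relaxed molecules of the two sides; one set of geometries, optimised at B3LYP-D3(BJ)/def2-SVP, serves both levels; the comparison is of electronic energies in the gas phase. At B3LYP/def2-SVP this step's reaction energy is -36.4 kcal/mol; at B3LYP-D3(BJ)/def2-SVP it is -49.2 kcal/mol, a shift of -12.8 kcal/mol. Within the class, over 792 counted steps, the shift has its median at -10.1 kcal/mol; -11.9 kcal/mol to -8.1 kcal/mol holds eight of ten; this step, one of those counted, lies under that span. With a further step of this class in hand, the class's rule gives that step's reaction energy at B3LYP-D3(BJ)/def2-SVP as the one at B3LYP/def2-SVP less 10.1 kcal/mol, allowing 2.0 kcal/mol, that span's farthest reach from its median; the margin is on the shift between the two levels alone, not on how accurate either level is. Applied to this step, the rule turns -36.4 kcal/mol into -46.5 kcal/mol (less 10.1 kcal/mol), where B3LYP-D3(BJ)/def2-SVP gives -49.2 kcal/mol; the two values lie 2.7 kcal/mol apart, outside the margin.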